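I read the drawing before I read any energy. The thiolate `COC[S-:6]` has its negative charge on S6, and S6 sits on a methylene carbon that also carries a methoxy group through its oxygen. The disulfide `CC(C)[S:9][S:1]C` has an isopropyl group on S9 and a methyl group on S1. Written out as one step, the change is `COC[S-:6].CC(C)[S:9][S:1]C>>COC[S:6][S:9]C(C)C.C[S-:1]`. S9 is the atom where the action meets: the S6-S9 bond forms, the S9-S1 bond breaks, and the isopropyl group stays on S9. As drawn, from left to right, this step is a thiol-disulfide exchange, in which a thiolate attacks one sulfur of a disulfide and the other sulfur leaves as a thiolate. This calculation treats one thiolate anion and one disulfide in a continuum model of the solvent, with no explicit solvent molecule and with no thiol or added base.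

Beside a step on my reaction plan I write one barrier, yet a single saddle point can be quoted as several numbers. How high is this one? How far apart do the numbers stand when the method behind the energy changes? What happens to the number when the medium around the molecules changes?

What follows is electronic energy at ωB97M-V/def2-TZVP on geometries from B3LYP-D3(BJ)/ma-def2-SVP (with p functions on hydrogen) in a conductor-like polarizable continuum model of water, with each barrier counted from the separated molecules, wherever nothing else is named; the geometries were optimised in that medium too. The climb in this exchange comes out as a barrier of 11.5 kcal/mol at ωB97M-V/def2-TZVP//B3LYP-D3(BJ)/ma-def2-SVP (with p functions on hydrogen) in a conductor-like polarizable continuum model of water, in electronic energy, above the separated molecules.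

From here on the geometries stay the same, and the first thing to vary is the method used for the energy. Set side by side, the barrier in electronic energy above the separated molecules in a conductor-like polarizable continuum model of water, always with the saddle point and the minima on both sides as optimised at B3LYP-D3(BJ)/ma-def2-SVP (with p functions on hydrogen), comes to 3.8 kcal/mol at B3LYP-D3(BJ)/ma-def2-SVP (with p functions on hydrogen), 10.3 kcal/mol at M06-2X/def2-TZVP, 13.7 kcal/mol at ωB97X-D/def2-TZVP and 11.5 kcal/mol at ωB97M-V/def2-TZVP.

The last thing to vary is the medium, still on those geometries, with the energy now taken from the method that produced them. There are three comparisons to read. First, going from the gas phase to a conductor-like polarizable continuum model of dichloromethane at B3LYP-D3(BJ)/ma-def2-SVP (with p functions on hydrogen), both on the geometries optimised in a conductor-like polarizable continuum model of water, in electronic energy, raises the barrier, counted from the separated molecules, by 16.5 kcal/mol. Second, going from the gas phase to a conductor-like polarizable continuum model of acetonitrile at B3LYP-D3(BJ)/ma-def2-SVP (with p functions on hydrogen), both on the geometries optimised in a conductor-like polarizable continuum model of water, in electronic energy, raises the barrier, counted from the separated molecules, by 18.1 kcal/mol. Third, going from the gas phase to a conductor-like polarizable continuum model of water at B3LYP-D3(BJ)/ma-def2-SVP (with p functions on hydrogen), both on the geometries optimised in a conductor-like polarizable continuum model of water, in electronic energy, raises the barrier, counted from the separated molecules, by 18.4 kcal/mol.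

Past the saddle point, the step leads to the new disulfide `COC[S:6][S:9]C(C)C` and the thiolate `C[S-:1]`, with S6 now joined to S9 and the negative charge now on S1. The path shows a 3.1 kcal/mol reaction energy at B3LYP-D3(BJ)/ma-def2-SVP (with p functions on hydrogen) in a conductor-like polarizable continuum model of water, in electronic energy, between the minima at the two ends of the path. The step ends on a 3.8 kcal/mol reaction energy at ωB97M-V/def2-TZVP//B3LYP-D3(BJ)/ma-def2-SVP (with p functions on hydrogen) in a conductor-like polarizable continuum model of water, in electronic energy, between the minima at the two ends of the path.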